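`CC(C)C/[C:1](=[CH:3]/[O:9][C:2](C)=O)[C:5](C)=[O:4]`

A: The acetyl carbon C2 sits on O9, and O9 sits on C3, a carbon with one hydrogen. C3 is double-bonded to C1, which bears the isobutyl group and C5. C5 carries a methyl group and the ketone oxygen O4.

B: And the step as drawn?

A: With labels, the step is `CC(C)C/[C:1](=[CH:3]/[O:9][C:2](C)=O)[C:5](C)=[O:4]>>CC(C)C/[C:1]([CH:3]=[O:9])=[C:5](\C)[O:4][C:2](C)=O`.

B: Which bonds change?

A: O4-C2 forms and O9-C2 breaks. C5-C1 rises to a double bond and C1-C3 drops to a single bond. C3-O9 rises to a double bond and O4-C5 drops to a single bond. The methyl ketone turns into an enol ester, and the old enol ester end turns into an aldehyde.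

A: The step drawn here, read from left to right, is a 1,5-shift of an acyl group between the two oxygens of an enol ester of a 1,3-dicarbonyl compound.

B: What would one expect from the structures alone?

A: The forecaster reasoned that O4 would be a weak nucleophile. It reasoned that the acetyl carbonyl at C2 would be a deactivated electrophile. It expected further cost from partial pyramidalization at C2 and from lost conjugation in the enone.

B: And the balance between the two sides?

A: The forecaster reasoned that the product would gain from a more substituted alkene. That gain should be offset by trading a ketone carbonyl for a less stable aldehyde carbonyl. The step should come out close to thermoneutral and very slightly uphill.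

B: Where does the calculation land?

A: The level is ωB97M-V/def2-TZVP//B3LYP-D3(BJ)/def2-SVP in the gas phase and the energies are given in electronic energy, unless something else is named; a barrier is counted from the reactant at its lowest located minimum. The calculation arrives at an 18.6 kcal/mol barrier in electronic energy above the reactant at its lowest located minimum at ωB97M-V/def2-TZVP//B3LYP-D3(BJ)/def2-SVP in the gas phase. The blind forecast of 30.0 kcal/mol for the barrier in electronic energy above the reactant at its lowest located minimum at ωB97M-V/def2-TZVP//B3LYP-D3(BJ)/def2-SVP in the gas phase was 11.4 kcal/mol too high.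

B: And from the minimum at the reactant end of the path?

A: From there the count gives a 15.4 kcal/mol barrier in electronic energy above the minimum at the reactant end of the path at ωB97M-V/def2-TZVP//B3LYP-D3(BJ)/def2-SVP in the gas phase.

B: Same structures, other levels?

A: Keeping the structures of the saddle point and of the minima on both sides as B3LYP-D3(BJ)/def2-SVP gave them, the barrier in electronic energy above the reactant at its lowest located minimum in the gas phase is 16.6 kcal/mol at B3LYP-D3(BJ)/def2-SVP, 20.7 kcal/mol at M06-2X/6-311+G(d,p), 17.1 kcal/mol at PBE0-D3(BJ)/def2-TZVP, 19.2 kcal/mol at ωB97X-D/6-311+G(d,p) and 18.6 kcal/mol at ωB97M-V/def2-TZVP.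

B: And against the geometry's own level?

A: Set against B3LYP-D3(BJ)/def2-SVP, M06-2X/6-311+G(d,p)//B3LYP-D3(BJ)/def2-SVP raises the barrier, counted from the reactant at its lowest located minimum, by 4.1 kcal/mol, both in electronic energy in the gas phase. Set against B3LYP-D3(BJ)/def2-SVP, ωB97X-D/6-311+G(d,p)//B3LYP-D3(BJ)/def2-SVP raises the barrier, counted from the reactant at its lowest located minimum, by 2.6 kcal/mol, both in electronic energy in the gas phase.

B: The remaining one?

A: Set against B3LYP-D3(BJ)/def2-SVP, PBE0-D3(BJ)/def2-TZVP//B3LYP-D3(BJ)/def2-SVP moves the barrier, counted from the reactant at its lowest located minimum, by 0.5 kcal/mol, which counts as about the same, both in electronic energy in the gas phase.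

B: Where does the step lead?

A: The step has a 0.6 kcal/mol reaction energy in electronic energy between the minima at the two ends of the path at ωB97M-V/def2-TZVP//B3LYP-D3(BJ)/def2-SVP in the gas phase. It shows a 0.1 kcal/mol reaction energy in electronic energy between the minima at the two ends of the path at B3LYP-D3(BJ)/def2-SVP in the gas phase. It also has a 3.5 kcal/mol reaction energy in electronic energy between the separate, relaxed molecules of the two sides at ωB97M-V/def2-TZVP//B3LYP-D3(BJ)/def2-SVP in the gas phase. The blind forecast of 2.0 kcal/mol for the reaction energy in electronic energy between the separate, relaxed molecules of the two sides at ωB97M-V/def2-TZVP//B3LYP-D3(BJ)/def2-SVP in the gas phase was 1.5 kcal/mol too low, which counts as a hit.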